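The question is which bonds change in the step `C/[N:9]=[C:5](\c1ccc(-c2ccoc2)cc1)[N:8]=[N+:7]=[N-:2]>>C[n:9]1[c:5](-c2ccc(-c3ccoc3)cc2)[n:8][n:7][n:2]1` and how high its barrier is. N9 carries a methyl group and is joined to C5 by a double bond as drawn. C5 carries the azide nitrogen N8 and a phenylene ring, and the para position of that ring bears a furan ring through a beta carbon. The azide chain runs from N8 through N7 to the terminal N2, with a formal positive charge on N7 and a formal negative charge on N2. N2 has N7 as its sole neighbour, so it is a free end. N9 and N2 are the two ends of a chain of five atoms: N9, C5, N8, N7, N2. A bond between those two ends closes a five-membered ring, and the product `Cn1nnnc1-c1ccc(-c2ccoc2)cc1` has exactly that ring, with four nitrogens and one carbon: a tetrazole.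

The step is a ring closure within one molecule, and reactant and product hold the same atoms. N9-N2 forms, and it is the one new bond; no bond breaks as drawn. C5-N8, a single bond as drawn in the reactant, gains double-bond character. N9-C5 is drawn double in the reactant and becomes a bond of the new ring. N7-N2, the terminal bond of the azide chain, becomes a ring bond as well, and so does N8-N7, which is drawn double in the reactant. The methyl group stays on N9, and the phenylene ring stays on C5, with its furan ring unchanged. The formal charges on N7 and N2 are gone in the product as drawn, which is neutral at every atom.

What remains is the height of the barrier to this closure. No structure was relaxed in a solvent: each number there rests on single points at the gas-phase geometries and is set against the gas phase; energies are electronic, at B3LYP-D3(BJ)/def2-SVP, the barrier counted from the minimum at the reactant end of the path; 0.5 kcal/mol or less counts as about the same. For this ring closure the calculation finds a barrier of 13.0 kcal/mol in the gas phase. Acetonitrile lowers the barrier by 0.7 kcal/mol in the conductor-like model and lowers it by 1.3 kcal/mol in SMD. Toluene lowers the barrier by 0.3 kcal/mol in the conductor-like model and lowers it by 1.0 kcal/mol in SMD: the first counts as about the same as in the gas phase. In the conductor-like model the barrier comes out about the same in acetonitrile and in toluene: 0.4 kcal/mol apart. Charges are IAO charges. The labelled atoms are N9 with its methyl group, C5 with its phenylene ring, and the azide nitrogens N8, N7 and N2, and the bonds that change at them are N9-N2, C5-N8, N9-C5, N8-N7 and N7-N2. The labelled atoms bear 0.24 e less charge, whatever its sign, at the transition state than at the reactant end of the path. Take 100 steps computed alike whose labelled atoms bear over 0.10 e less charge, signs aside, at the transition state: acetonitrile in the conductor-like model lowers the barrier in 31 of them, leaves it about the same in 36 and raises it in 33; this step is among the 31 with the lower barrier; in SMD acetonitrile lowers this step's barrier.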